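`C/[CH:2]=[CH:8]/[CH2:7][O:5][c:9]1cc[c:11](C)[cH:4][cH:6]1`

Two bonds define this step: C6-C2 forms and O5-C7 breaks. In the aryl crotyl ether `C/[CH:2]=[CH:8]/[CH2:7][O:5][c:9]1cc[c:11](C)[cH:4][cH:6]1`, O5 links the ring carbon C9 to the methylene carbon C7, and the butenyl chain runs from C7 through C8 to C2, which bears a methyl group. C6 is the ring carbon next to C9. In the product `C[C@@H:2]([CH:8]=[CH2:7])[C@H:6]1[C:9](=[O:5])C=C[C:11](C)=[CH:4]1`, C6 carries the chain through C2. C9-O5 rises to a double bond, and C7-C8 rises to a double bond, while C8-C2 drops to a single bond. The six-membered carbon ring of the product holds a carbonyl group and two carbon-carbon double bonds.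

At the saddle point, six of the eight labelled atoms form a ring, in a boat shape, and a bond that changes lies outside that ring. The geometries of the saddle point and of the minima on both sides were optimised at B3LYP-D3(BJ)/def2-SVP in the gas phase; every other level enters as a single point on those geometries.

How high is the barrier, and what does the step cost between its two ends? How far do the answers differ from one level to another? As a convention for what comes next, energies are given in electronic energy at B3LYP-D3(BJ)/def2-SVP in the gas phase, unless something else is named, and a barrier is counted from the reactant at its lowest located minimum. The optimisation level yields a barrier in electronic energy above the reactant at its lowest located minimum at B3LYP-D3(BJ)/def2-SVP in the gas phase that comes to 36.0 kcal/mol. For the two ends of the step it gives a reaction energy in electronic energy between the separate, relaxed molecules of the two sides at B3LYP-D3(BJ)/def2-SVP in the gas phase that comes to 12.6 kcal/mol.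

The levels that share the basis set of the geometry come next. One of them returns a barrier in electronic energy above the reactant at its lowest located minimum at B3LYP/def2-SVP//B3LYP-D3(BJ)/def2-SVP in the gas phase that comes to 41.2 kcal/mol. Set against the geometry's own level, in electronic energy in the gas phase, the change from B3LYP-D3(BJ)/def2-SVP to B3LYP/def2-SVP//B3LYP-D3(BJ)/def2-SVP raises the barrier, counted from the reactant at its lowest located minimum, by 5.1 kcal/mol. Its companion quantity is a reaction energy in electronic energy between the separate, relaxed molecules of the two sides at B3LYP/def2-SVP//B3LYP-D3(BJ)/def2-SVP in the gas phase that comes to 15.4 kcal/mol. The other level in this group shows a barrier in electronic energy above the reactant at its lowest located minimum at PBE0-D3(BJ)/def2-SVP//B3LYP-D3(BJ)/def2-SVP in the gas phase that comes to 40.4 kcal/mol, and in electronic energy in the gas phase, the change from B3LYP-D3(BJ)/def2-SVP to PBE0-D3(BJ)/def2-SVP//B3LYP-D3(BJ)/def2-SVP raises the barrier, counted from the reactant at its lowest located minimum, by 4.4 kcal/mol.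

Two further levels remain, taken one basis set after another. The single points provide a barrier in electronic energy above the reactant at its lowest located minimum at M06-2X/6-31G(d)//B3LYP-D3(BJ)/def2-SVP in the gas phase that comes to 45.7 kcal/mol. Here in electronic energy in the gas phase, the change from B3LYP-D3(BJ)/def2-SVP to M06-2X/6-31G(d)//B3LYP-D3(BJ)/def2-SVP raises the barrier, counted from the reactant at its lowest located minimum, by 9.7 kcal/mol. The remaining level delivers a barrier in electronic energy above the reactant at its lowest located minimum at M06-2X/6-311+G(d,p)//B3LYP-D3(BJ)/def2-SVP in the gas phase that comes to 42.6 kcal/mol. For this one, in electronic energy in the gas phase, the change from B3LYP-D3(BJ)/def2-SVP to M06-2X/6-311+G(d,p)//B3LYP-D3(BJ)/def2-SVP raises the barrier, counted from the reactant at its lowest located minimum, by 6.6 kcal/mol.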